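`c1coc([C:4]([CH:6]=[CH2:2])=[O:8])c1.C1C[CH:3]=[CH:1]O1`

What has to happen for the bonds C2-C1 and O8-C3 to be made in `c1coc([C:4]([CH:6]=[CH2:2])=[O:8])c1.C1C[CH:3]=[CH:1]O1>>c1coc([C:4]2=[CH:6][CH2:2][C@@H:1]3OCC[C@@H:3]3[O:8]2)c1`, and what barrier does this step have?

As drawn, from left to right, this step is a hetero-Diels-Alder reaction of a heterodiene with an alkene.

Two bonds form, C2-C1 and O8-C3. In the heterodiene `[CH2:2]=[CH:6][C:4](=[O:8])c1ccco1` the atoms C2, C6, C4 and O8 run in a chain. C2 is a terminal methylene carbon, double-bonded to C6, which bears one hydrogen. C6 is joined to the carbonyl carbon C4, and O8 is the carbonyl oxygen. C4 also bears a furan ring, attached through the ring carbon next to the furan oxygen. The alkene `[CH:3]1=[CH:1]OCC1` is a five-membered ring of one oxygen and four carbons. Its double bond is C1-C3: C1 bears the ring oxygen and one hydrogen, and C3 bears a ring methylene group and one hydrogen. C2-C6 drops to a single bond, C6-C4 rises to a double bond, C4-O8 drops to a single bond and C1-C3 drops to a single bond. The transition state is endo, and its reacting atoms form a ring of six atoms. The product `[CH:6]1=[C:4](c2ccco2)[O:8][C@H:3]2CCO[C@H:1]2[CH2:2]1` holds a new six-membered ring of O8, C4, C6, C2, C1 and C3, fused to the five-membered ring along C1-C3; C1 now bears C2, and C3 now bears O8.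

One level throughout, B3LYP-D3(BJ)/def2-SVP, geometries and harmonic frequencies included; 298.15 K, ideal gases at 1 atm each; in this class two molecules meet at the saddle point; each barrier is taken from the separated molecules. The Gibbs free energy of activation is the electronic barrier plus the changes in zero-point energy and thermal enthalpy, plus the entropy term, which is minus the temperature times the change in entropy. The electronic barrier of this step, 18.3 kcal/mol, becomes 33.2 kcal/mol in free energy: the correction amounts to +14.9 kcal/mol. +14.4 kcal/mol is the entropy term by itself: where two molecules moved and turned freely, one unit does so at the saddle point, and the rest has become vibration. Four in five of 153 counted steps of the class show a correction from +13.8 kcal/mol to +15.5 kcal/mol, median +14.6 kcal/mol; this step's correction lies inside that range. The rule to carry over: electronic barrier plus 14.6 kcal/mol gives the barrier in free energy, within 0.9 kcal/mol for at least four in five counted steps. On this step the rule predicts 32.9 kcal/mol, the calculation finds 33.2 kcal/mol, 0.3 kcal/mol away, inside the margin. This step's electronic barrier is better taken from ωB97M-V/def2-TZVP, which on the same geometries gives 25.4 kcal/mol.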